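`C[CH:6]1[CH2:8][CH2:9][CH2:2]1`

Notes to self: the bonds at stake are C6-C2, C8-C9, C6-C8 and C9-C2, in `C[CH:6]1[CH2:8][CH2:9][CH2:2]1>>C[CH:6]=[CH2:8].[CH2:9]=[CH2:2]`. The steps of one class all share one pattern of changing bonds between the same elements; in this step two carbon-carbon bonds break and two carbon-carbon single bonds become double bonds; the members are steps that start from one molecule, taken from two public data sets and computed anew. The sorting looks at the changing bonds and at which of them share an atom, at nothing beyond in the molecule; the members hold up to 10 non-hydrogen atoms.

The reactant is methylcyclobutane, one neutral molecule with a ring made of carbon alone. The ring runs C6, C8, C9, C2 and back to C6, four carbons joined by single bonds. C6 is the substituted ring carbon: it carries the methyl group and one hydrogen. C8, C9 and C2 are methylene carbons with two hydrogens each. C6-C2 breaks. C8-C9 breaks. These two are opposite edges of the ring and share no atom. The other two edges are the ones whose order changes: C6-C8 rises to a double bond, and C9-C2 rises to a double bond. Each of these edges shares one atom with each breaking bond. At the saddle point the reacting atoms form a ring of four atoms. One molecule gives two: propene, with the new C6-C8 double bond, C6 bearing the methyl group and one hydrogen and C8 two hydrogens; and ethene, with the new C9-C2 double bond and two hydrogens on each of C9 and C2.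

Measured from the minimum at the reactant end of the path, the two barriers share one level, B3LYP-D3(BJ)/def2-SVP, which also gave geometries and harmonic frequencies; the gas counts as ideal, 1 atm, 298.15 K; in this class one molecule passes through the saddle point. To the electronic barrier are added the changes in zero-point energy and thermal enthalpy and the entropy term, which is minus the temperature times the change in entropy. In free energy the barrier of this step reads 93.9 kcal/mol, in electronic energy 98.4 kcal/mol: they differ by the correction, -4.5 kcal/mol. A lone molecule gives up neither its translation nor much of its rotation on the way up, so the entropy term stays small: -0.8 kcal/mol. Among 63 steps of this class the correction runs from -5.0 kcal/mol to -1.7 kcal/mol in four cases of five, with -3.3 kcal/mol as its median; the step told here lies inside that range. With only the electronic barrier of a further step in hand: take off 3.3 kcal/mol, keep 1.7 kcal/mol as margin; at least four of five counted steps lay inside. 98.4 kcal/mol less 3.3 kcal/mol leaves 95.1 kcal/mol; computed: 93.9 kcal/mol; the gap, 1.2 kcal/mol, lies inside the margin.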